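The bonds to make and break come straight off the drawing, `FC(F)(F)c1cccc([C:9]2=[CH:4][CH2:3]O[CH2:1]2)c1>>FC(F)(F)c1cccc(-[c:9]2[cH:4][cH:3]o[cH:1]2)c1.[H][H]`: H3-H1 forms, H3-C3 breaks and C1-H1 breaks. That is one new bond and two lost, and each of the three involves a hydrogen.

Now walk round the starting material, `FC(F)(F)c1cccc([C:9]2=[CH:4][CH2:3]O[CH2:1]2)c1`. It is a five-membered ring with one oxygen and one double bond. The double bond joins C9 and C4. C9 carries the benzene ring, and that benzene ring has a trifluoromethyl group meta to the link. C4 carries one hydrogen. Next comes C3, a methylene carbon attached to the oxygen and the home of H3. On the far side of the oxygen is C1, a second methylene carbon, which holds H1 and closes the ring back onto C9.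

To make H3-H1 the two hydrogens have to meet, and as drawn they start on carbons with the oxygen between them. C3 and C1 each keep their other hydrogen. Each of these carbons is left one bond short, and the double bonds of the ring have to be rewritten. C3-C4 rises to a double bond. C9-C1 rises to a double bond. C4-C9 drops to a single bond.

The result is the furan `FC(F)(F)c1cccc(-[c:9]2[cH:4][cH:3]o[cH:1]2)c1`, with the aryl group still on C9, plus dihydrogen, `[H][H]`. The ring stays five-membered, the oxygen keeps both of its carbon neighbours, and the benzene ring and the trifluoromethyl group come through untouched as drawn. For a synthetic chemist, the striking thing about the equation is what is missing from it: no base, no metal and no hydrogen acceptor appear anywhere. The two hydrogens leave as one molecule on their own. How high is the barrier for that?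

Each number in a solvent rests on single points at the gas-phase geometries, in electronic energy at B3LYP-D3(BJ)/def2-SVP, and is set against the gas phase; the barrier is counted from the minimum at the reactant end of the path; up to 0.5 kcal/mol counts as about the same. The calculation finds a barrier of 51.4 kcal/mol in the gas phase for this loss of dihydrogen. In the conductor-like model acetonitrile raises the barrier by 0.3 kcal/mol and toluene raises it by 0.2 kcal/mol: both count as about the same as in the gas phase. In SMD acetonitrile raises the barrier by 0.4 kcal/mol and toluene raises it by 0.4 kcal/mol: both count as about the same as in the gas phase. For each solvent the two continuum models, the conductor-like one and SMD, give barriers within 0.5 kcal/mol of each other. By charge is meant the IAO charge. The named atoms are the ring carbons C1, C3, C4 and C9 and the two departing hydrogens H1 and H3, and at them H3-C3 and C1-H1 break, H3-H1 forms, C3-C4 and C9-C1 rise to double bonds, and C4-C9 drops to a single bond. Signs aside, the named atoms bear 0.24 e less charge at the transition state than at the reactant end of the path. In every 100 steps computed alike whose named atoms bear over 0.10 e less charge, signs aside, at the transition state, acetonitrile in the conductor-like model lowers the barrier in 31, raises it in 33 and leaves it about the same in 36: this step belongs to the 36 with about the same barrier; in SMD acetonitrile leaves this step's barrier about the same.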